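`C[N-:3][N+:7]#[C:8]c1ccccc1F.C1C[C:4](=[O:9])C1`

Student: If the aryl group on C8 is changed from 3,5-difluorophenyl to 2-fluorophenyl, what happens to this reaction?

Tutor: Let us begin with the drawing. The 2-fluorophenyl member is `C[N-:3][N+:7]#[C:8]c1ccccc1F.C1C[C:4](=[O:9])C1>>C[N:3]1[N:7]=[C:8](c2ccccc2F)[O:9][C:4]12CCC2`. The other member starts from `C[N-:3][N+:7]#[C:8]c1cc(F)cc(F)c1`, with the same ketone, `[O:9]=[C:4]1CCC1`. In each reactant chain, N3 carries a methyl group and a formal negative charge, N7 carries a formal positive charge, and C8 carries the aryl group. On the other partner, C4 is the carbonyl carbon of a four-membered ring. Two bonds form, C8-O9 and N3-C4, and the product holds a new ring of five atoms. O9-C4 drops to a single bond, and C8-N7, drawn triple in the reactant, is drawn double in the product.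

The varied group therefore stands directly on C8, an atom that receives a new bond. Its fluorines sit further off. In the 2-fluorophenyl group, one fluorine stands on the ring carbon next to the carbon bonded to C8. In the 3,5-difluorophenyl group, two fluorines stand two ring bonds from that carbon, one on each side.

That leaves two open questions. How high is the barrier in each member? And what do the new bonds look like at each saddle point?

For the energies, here is our convention: the level is ωB97M-V/def2-TZVP//B3LYP-D3(BJ)/def2-SVP in the gas phase, the energies are given in electronic energy and a barrier is counted from the separated molecules, unless something else is named. Now for the swap itself: going from the 3,5-difluorophenyl member to the 2-fluorophenyl member lowers the barrier in electronic energy above the separated molecules at ωB97M-V/def2-TZVP//B3LYP-D3(BJ)/def2-SVP in the gas phase by 1.3 kcal/mol, from 4.3 kcal/mol to 3.0 kcal/mol.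

Next, the saddle points, where the reacting atoms form a ring in each member. One definition comes in here: by bond order is meant the Wiberg bond order in the IAO basis, by charge the IAO charge, at B3LYP-D3(BJ)/def2-SVP. Start at the aryl group's own carbon. How long is C8-O9 there, and what charges sit on the reacting atoms? The two members are about the same in the C8-O9 distance, the charge on C8, the charge on N3, the charge on O9 and the charge on C4, all at the transition state.

And N3-C4, on the far side of the ring from the aryl group? The optimised structures carry the full pair of distances: 2.10 Å for C8-O9 and 2.14 Å for N3-C4 at the transition state of the 2-fluorophenyl member, beside 2.09 Å for C8-O9 and 2.17 Å for N3-C4 at the transition state of the 3,5-difluorophenyl member.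

How far along the path do these saddle points stand? The transition state is early in both members.

Where does the step end? The reaction energy in electronic energy between the separate, relaxed molecules of the two sides at ωB97M-V/def2-TZVP//B3LYP-D3(BJ)/def2-SVP in the gas phase for the 3,5-difluorophenyl member, -58.9 kcal/mol, is lower than that for the 2-fluorophenyl member, -57.1 kcal/mol.

Finally, a look at the geometry's own level: the barrier in electronic energy above the separated molecules at B3LYP-D3(BJ)/def2-SVP in the gas phase for the 3,5-difluorophenyl member, 0.7 kcal/mol, and that for the 2-fluorophenyl member, 0.6 kcal/mol, are about the same.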